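Which bonds have to be made and broken in `C1C[C:7](=[O+:6][O-:5])C1.COc1cccc([SH:4])c1>>COc1cccc([S:4][C:7]2([O:6][OH:5])CCC2)c1`, and where does this step stand in its class?

As drawn, from left to right, this step is an addition of the S-H bond of a single thiol molecule across a carbonyl oxide, computed in the gas phase.

Two bonds form and one breaks: C7-S4 and O5-H4 are new on the product side, and S4-H4 is gone. C7-O6 drops to a single bond. Two molecules stand on the left. One, `C1C[C:7](=[O+:6][O-:5])C1`, is the carbonyl oxide: C7 is a member of a four-membered carbon ring, has two methylene carbons of that ring as neighbours, and is double-bonded to O6. O6 carries the formal positive charge and is singly bonded to O5, the terminal oxygen, which carries the formal negative charge. The other, `COc1cccc([SH:4])c1`, is the thiol: S4 holds H4 and is attached to a benzene ring, on which a methoxy group stands meta to the sulfur. A single molecule stands on the right, `COc1cccc([S:4][C:7]2([O:6][OH:5])CCC2)c1`, and it has no formal charges. H4 passes from S4 to O5, and O5, O6 and H4 make up a hydroperoxide group on C7. C7 has four single bonds on this side, to S4, to O6 and to the two ring methylene carbons. S4 has two carbon neighbours, C7 and a carbon of the benzene ring.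

Reaction energies are differences between the separate, relaxed molecules of the two sides; the two levels differ in how the energy is computed, not in the structures: the geometries are those of B3LYP-D3(BJ)/def2-SVP; the comparison is of electronic energies in the gas phase.

From M06-2X/def2-TZVP to ωB97M-V/def2-TZVP this step's reaction energy goes from -51.7 kcal/mol to -51.3 kcal/mol, a shift of +0.4 kcal/mol.

In this class, with 92 steps counted, the median shift is +0.9 kcal/mol, with eight of ten between +0.7 kcal/mol and +1.2 kcal/mol; this step is among those counted and lies under that span.

For a further step in this class, the reaction energy at ωB97M-V/def2-TZVP is estimated as the one at M06-2X/def2-TZVP plus 0.9 kcal/mol; 0.3 kcal/mol is the margin, as far as that span reaches from the median; the margin tells how well the one level can stand in for the other in this class, not how accurate either is.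

On this step: -51.7 kcal/mol plus 0.9 kcal/mol gives -50.8 kcal/mol; at ωB97M-V/def2-TZVP the calculation gives -51.3 kcal/mol, a gap of 0.5 kcal/mol, outside the margin; without the median shift the two values lie 0.4 kcal/mol apart: on this step the rule widens the gap.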